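In `C[Si](C)(C)[C:6](=[CH2:4])[CH2:3][O:2][C:9]#[N:1]>>C[Si](C)(C)[C:6]([CH2:4][N:1]=[C:9]=[O:2])=[CH2:3]`, the bond to be made is N1-C4 and the bond to be broken is O2-C3. As drawn, from left to right, this step is a [3,3]-sigmatropic rearrangement of an allylic cyanate or thiocyanate to an isocyanate or isothiocyanate.

The reactant `[CH2:4]=[C:6]([CH2:3][O:2][C:9]#[N:1])[Si](C)(C)C` is an open chain. C6 carries three groups: a trimethylsilyl group, the terminal methylene C4, joined to it by a double bond, and the methylene C3, joined to it by a single bond. C3 bears O2, and O2 bears the cyano group, whose carbon C9 is triply bonded to N1. The nitrogen end of the cyano group and the methylene end C4 are the two atoms that have to meet, and the chain that links them runs through C9, O2, C3 and C6. N1, C9, O2, C3, C6 and C4 are the reacting atoms, and at the saddle point they form a ring of six atoms. The silicon and its three methyl groups stand outside that ring and remain on C6. Four further bonds change their order. C3-C6 rises to a double bond, C6-C4 drops to a single bond, and C9-O2 rises to a double bond, while N1-C9, triple in the reactant, is a double bond in the product. C3 and C4 each carry two hydrogens on both sides of the arrow. In the product `[CH2:3]=[C:6]([CH2:4][N:1]=[C:9]=[O:2])[Si](C)(C)C`, the new N1-C4 bond attaches an isocyanate group to C4, O2 has C9 as its one neighbour, and C3 is now the terminal methylene.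

Both barriers are electronic energies in the gas phase, counted from the reactant at its lowest located minimum, on geometries from B3LYP-D3(BJ)/def2-SVP. From B3LYP-D3(BJ)/def2-SVP to ωB97M-V/def2-TZVP this step's barrier goes from 15.2 kcal/mol to 19.3 kcal/mol: by +4.1 kcal/mol. For that change the class's median is +5.1 kcal/mol over 165 steps computed alike; eight of ten lie between +4.1 kcal/mol and +6.9 kcal/mol; this step lies at the lower edge of that span. The barrier at B3LYP-D3(BJ)/def2-SVP with the class's median added came within 1.8 kcal/mol of the barrier at ωB97M-V/def2-TZVP in eight of ten or more of these steps: allow for as much on a next step of the class. For this step the sum is 20.3 kcal/mol and the barrier at ωB97M-V/def2-TZVP 19.3 kcal/mol: 1.0 kcal/mol apart, within the allowance.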